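Student: How can one saddle point have several barriers, and which of them is the barrier of this step?

Tutor: Let us begin with the drawing: `C[S:6]C.CC[N+:3](C)(C)[CH3:9]>>C[S+:6](C)[CH3:9].CC[N:3](C)C`. On the left, S6 carries two methyl groups and no formal charge. N3 carries a positive formal charge and four carbon groups: an ethyl group, two methyl groups and the methyl group of C9. On the right, C9 is bonded to S6, which now bears the positive charge, and N3 is neutral with three carbon groups. S6-C9 forms and C9-N3 breaks.

As drawn, from left to right, this step is a bimolecular transfer of an alkyl group from an onium salt to a sulfide.

Two questions are open. How high is the saddle point between these two sides? And in what kind of energy, and from what zero, is that height counted?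

We need a convention: barriers are counted from the separated molecules; unless something else is named they are given in electronic energy, in a conductor-like polarizable continuum model of acetonitrile, at ωB97M-V/def2-TZVP//B3LYP-D3(BJ)/ma-def2-SVP (with p functions on hydrogen); the geometries were optimised in that medium too. On that footing the step has a 34.6 kcal/mol barrier in electronic energy above the separated molecules at ωB97M-V/def2-TZVP//B3LYP-D3(BJ)/ma-def2-SVP (with p functions on hydrogen) in a conductor-like polarizable continuum model of acetonitrile. Next in line comes a 32.9 kcal/mol barrier in electronic energy with zero-point energy above the separated molecules at ωB97M-V/def2-TZVP//B3LYP-D3(BJ)/ma-def2-SVP (with p functions on hydrogen) in a conductor-like polarizable continuum model of acetonitrile.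

The enthalpy of activation is the heat that must be taken up at constant pressure to bring the starting molecules to the transition state. For this step the calculation finds a 33.3 kcal/mol barrier in enthalpy above the separated molecules at ωB97M-V/def2-TZVP//B3LYP-D3(BJ)/ma-def2-SVP (with p functions on hydrogen) in a conductor-like polarizable continuum model of acetonitrile.

Free energy comes in four versions here. One version is a 42.9 kcal/mol barrier in free energy (harmonic, 1 atm) above the separated molecules at ωB97M-V/def2-TZVP//B3LYP-D3(BJ)/ma-def2-SVP (with p functions on hydrogen) in a conductor-like polarizable continuum model of acetonitrile. A new treatment of the low modes brings a 43.9 kcal/mol barrier in free energy (low modes after Grimme, 1 atm) above the separated molecules at ωB97M-V/def2-TZVP//B3LYP-D3(BJ)/ma-def2-SVP (with p functions on hydrogen) in a conductor-like polarizable continuum model of acetonitrile. Then comes the standard state, and the harmonic treatment now stands at a 41.0 kcal/mol barrier in free energy (harmonic, 1 M) above the separated molecules at ωB97M-V/def2-TZVP//B3LYP-D3(BJ)/ma-def2-SVP (with p functions on hydrogen) in a conductor-like polarizable continuum model of acetonitrile. The treatment of the low modes now stands at a 42.0 kcal/mol barrier in free energy (low modes after Grimme, 1 M) above the separated molecules at ωB97M-V/def2-TZVP//B3LYP-D3(BJ)/ma-def2-SVP (with p functions on hydrogen) in a conductor-like polarizable continuum model of acetonitrile.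

So far every count has started from the separated molecules. The two partners also form a complex, and this minimum at the reactant end of the path is a starting point of its own. From that zero the step has a 36.6 kcal/mol barrier in electronic energy above the complex of the two partners at ωB97M-V/def2-TZVP//B3LYP-D3(BJ)/ma-def2-SVP (with p functions on hydrogen) in a conductor-like polarizable continuum model of acetonitrile.

How far apart do the two zeros lie? Counted from the complex of the two partners the barrier in electronic energy at B3LYP-D3(BJ)/ma-def2-SVP (with p functions on hydrogen) in a conductor-like polarizable continuum model of acetonitrile is 2.6 kcal/mol higher than counted from the separated molecules. The depth of the complex is no sharp number here: in a double-zeta basis close partners borrow each other's basis functions, and that lowers both the complex and the transition state by a few kcal/mol against the separated molecules.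

Where does the step lead? The path ends with a reaction energy of 18.5 kcal/mol in electronic energy between the minima at the two ends of the path at ωB97M-V/def2-TZVP//B3LYP-D3(BJ)/ma-def2-SVP (with p functions on hydrogen) in a conductor-like polarizable continuum model of acetonitrile. The geometry level gives a reaction energy of 20.7 kcal/mol in electronic energy between the minima at the two ends of the path at B3LYP-D3(BJ)/ma-def2-SVP (with p functions on hydrogen) in a conductor-like polarizable continuum model of acetonitrile.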